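`c1([n:2](-[c:3]2ccc(cc2)Cl)[c:4](-[c:5]2[c:8](ccc([c:7]2F)Cl)[F:9])[cH:6]n1)Cl`
`c1ncc(Cl)cc1S(=O)([n:13]1[c:16](-[c:12]2[c:15](ncc[cH:11]2)F)[c:17](c(CNC)c1)F)=[O:10]`

The bond that turns is C5-C4 in `c1([n:2](-[c:3]2ccc(cc2)Cl)[c:4](-[c:5]2[c:8](ccc([c:7]2F)Cl)[F:9])[cH:6]n1)Cl`, molecule A, and C16-C12 in `c1ncc(Cl)cc1S(=O)([n:13]1[c:16](-[c:12]2[c:15](ncc[cH:11]2)F)[c:17](c(CNC)c1)F)=[O:10]`, molecule B. Each of these bonds joins a six-membered ring to a five-membered ring, and in each the five-membered ring places a substituted nitrogen directly beside the axis. The step, each time, is a biaryl-type turn through the plane. The rings themselves differ: molecule A links a chlorinated benzene ring to an imidazole with a chlorine on the carbon between its nitrogens, whereas molecule B links a pyridine ring to a pyrrole with a methylaminomethyl arm on its far side. The neural network potential OrbMol v2 produced energies and structures. Take molecule A first, reading the atoms around its axis before any energy. Of the four atoms beside the axis of molecule A, N2 bears an aryl ring, C6 bears a hydrogen, C8 bears a fluorine and C7 bears a fluorine. At the saddle point C8 of molecule A faces C6 and C7 faces N2. In the first minimum the angle between the two ring planes of molecule A is about 55°, at the saddle point 0°, in the second minimum about 55°. The edge carrying the ring hydrogen offers the first contact to read. Where C8 of molecule A passes C6, the nearest approach is F9···H6 at 2.08 Å. On the opposite edge sits a benzene ring with a chlorine across from its point of attachment. The group joined through N2-C3 of molecule A turns as well. Counting starts at the starting minimum, with gas-phase electronic energy. The passage costs a 9.3 kcal/mol barrier for molecule A. One starting conformer of each molecule was followed. The end of molecule A lies at 0.0 kcal/mol against the start, which counts as level. The potential imitates ωB97M-V with def2-TZVPD. Molecule B brings a different set of neighbours to its axis. Next to the axis of molecule B, C17 bears a fluorine, N13 bears a sulfonyl group, C11 bears a hydrogen and C15 bears a fluorine. The sulfur of that group also holds a chlorinated pyridine ring, and its oxygens reach toward the neighbouring ring. Going through the plane brings N13 of molecule B past C11 and C17 past C15. The twist of one ring against the other of molecule B goes from about 60° in the first minimum to 8° in the transition structure and to about 60° in the second minimum. On the edge where N13 of molecule B faces C11, the closest contact at the saddle point is O10···H11 at 1.98 Å. Here the crossing costs a 15.1 kcal/mol barrier for molecule B. A single transition state was found in each molecule, and more may exist. Counted from the start, the final form of molecule B is 1.5 kcal/mol higher. At the axis, molecule A holds both its flanking fluorines on the six-membered ring, while molecule B holds one on each ring. Molecule A passes over a barrier 5.8 kcal/mol lower than that of molecule B. The pairs of rings are themselves unlike, benzene with imidazole against pyridine with pyrrole, and each carries its own outer arms. These molecules differ in more than the groups beside the axis.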